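`FC(F)[C:8]#[N+:6][S-:5].CN(c1ccccc1)[C:4]#[N:9]`

The reacting carbon C8 of the nitrile sulfide bears a difluoromethyl group, and the reacting carbon C4 of the nitrile bears an amine nitrogen that carries a methyl group and a phenyl group. The other reacting atoms bear no substituent: S5 is the terminal atom of the nitrile sulfide, N9 is the terminal atom of the nitrile, and N6 stands between C8 and S5, bonded to each of them. The reaction as drawn is `FC(F)[C:8]#[N+:6][S-:5].CN(c1ccccc1)[C:4]#[N:9]>>CN(c1ccccc1)[c:4]1[s:5][n:6][c:8](C(F)F)[n:9]1`. As drawn, from left to right, this step is a 1,3-dipolar cycloaddition of a nitrile sulfide to a nitrile.

The nitrile sulfide `FC(F)[C:8]#[N+:6][S-:5]` is an open chain of three reacting atoms, with carbon at one end and sulfur at the other. C8 is drawn with a triple bond to N6, and N6 is drawn with a single bond to S5. N6 carries the formal positive charge and S5 the formal negative charge. The nitrile `CN([C:4]#[N:9])c1ccccc1` brings a unit of two reacting atoms, with C4 drawn with a triple bond to N9. Its amine nitrogen joins C4 to the methyl and phenyl groups.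

The new bonds join the ends of these two units. C8-N9 forms between the carbon of the nitrile sulfide and the nitrogen of the nitrile. S5-C4 forms between the sulfur of the nitrile sulfide and the carbon of the nitrile. Two bonds form in the same step, and no bond breaks as drawn. S5 stays bonded to N6 and N6 stays bonded to C8, so the new bonds close a ring.

The product `CN(c1ccccc1)[c:4]1[n:9][c:8](C(F)F)[n:6][s:5]1` is a five-membered ring of two carbons, two nitrogens and one sulfur. Read around this ring from C4, the atoms run S5, N6, C8, N9 and back to C4. C8-N6 and N9-C4, the two triple bonds of the reactants as drawn, are now ring bonds. The formal charges on N6 and S5 are gone from the drawn product. The difluoromethyl group remains on C8, and the amine nitrogen with its methyl and phenyl groups remains on C4, so each substituent now stands on a ring carbon. N9 lies between these two carbons on one side of the ring, and S5 and N6 lie between them on the other.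

At B3LYP-D3(BJ)/def2-SVP in the gas phase: electronic energies, counted from the complex of the two partners; a bond's progress is the share made of its change in Wiberg bond order between the path's two ends. The step has a barrier of 15.5 kcal/mol and a reaction energy of -50.9 kcal/mol. The saddle point in numbers: C8-N9 2.02 Å (bond order 0.31) and S5-C4 2.85 Å (bond order 0.18). There the two forming bonds have come 21% of their way on the mean; in its class, 55 steps computed alike, the median is 20% and eight of ten lie between 17% and 22%: this step lies at the upper edge of that span, within a point of its end. Up to a reaction energy of -51.7 kcal/mol, their median, these steps make up the more downhill half, with saddle points at a median of 18%; the other half at 21%: in this class the bonds have come less far at the saddle points of the more downhill steps; this step is of the less downhill half. Taken class by class, 154 classes computed alike: the classes' saddle points lie at a median of 26% in the third with the most downhill median reaction energies (-108.0 kcal/mol to -35.0 kcal/mol), 39% in the middle third, 51% in the third at the uphill end (-10.0 kcal/mol to +38.3 kcal/mol); this step's class, at -51.7 kcal/mol, belongs to the first third; for related steps textbooks know this direction, the more downhill the earlier the saddle point, as the Hammond postulate. On a next step of this step's class allow for 3 points to either side of the class's median: eight of ten or more of its steps lie within that; less far the more downhill that next step is. On the same geometries the more reliable ωB97M-V/def2-TZVP gives this step a reaction energy of -59.7 kcal/mol. At ωB97M-V/def2-TZVP the median reaction energy for this step's class would be about -60 kcal/mol in place of -51.7 kcal/mol.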